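On seeing `O=C1CC[N+:9](=[CH2:5])[N-:3]1.Fc1ccc(C[C:7]#[CH:4])cc1>>O=C1CC[N:9]2[CH2:5][C:7](Cc3ccc(F)cc3)=[CH:4][N:3]12`, the forecaster thought of a cyclic dipole whose two ends would add across the triple bond of a terminal alkyne. The step drawn here, read from left to right, is a 1,3-dipolar cycloaddition of an azomethine imine to an alkyne. Partner A is `[CH2:5]=[N+:9]1CCC(=O)[N-:3]1`, which bears N3, C5 and N9, and partner B is `[CH:4]#[C:7]Cc1ccc(F)cc1`, which bears C4 and C7.

Partner A holds a five-membered ring with a carbonyl group and two adjacent nitrogen atoms. N3 bears the formal negative charge and is bonded to the carbonyl carbon. N9 bears the formal positive charge and is joined to the methylene carbon C5 by a double bond. Partner B is a terminal alkyne: C4 carries the hydrogen, and C7 carries a methylene group that leads to a para-fluorinated benzene ring. Two bonds form, C5-C7 and N3-C4. C5-N9 drops to a single bond, and C7-C4 goes from a triple bond as drawn to a double bond as drawn. Read along the new ring, the atoms run N3, N9, C5, C7, C4 and back to N3. The product has two five-membered rings that share the nitrogen-nitrogen bond. The carbonyl group stays on N3, and the fluorinated benzyl group stays on C7.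

From these structures the forecaster judged the alkyne to be unactivated apart from its benzylic substituent. It reasoned that frontier overlap would govern the step and that no strong polarization would be at work. The forecaster expected a barrier lying between those of strongly electron-poor alkynes and of nonpolar hydrocarbons. The forecaster reasoned that the step would be strongly exothermic because two pi bonds would be traded for two sigma bonds. It concluded that the transition state should be early, with both forming bonds still long. The forecaster expected C5-C7 to be further along because carbon-carbon bonding at the soft methylene end should develop earlier. It expected N3-C4 to trail slightly because the lone pair of N3 should be delocalized into the carbonyl group. It guessed a length for each bond, with N3-C4 the longer of the two.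

The first matter is geometry: the motion that joins the two partners and the lengths of the two contacts. The optimised saddle point has a single imaginary frequency of 416i cm-1, and the path has a single stage. Within that mode, C5-C7 makes up 70% of the stretching of the two forming bonds in the imaginary mode, and N3-C4 makes up 30% of the stretching of the two forming bonds in the imaginary mode. Each forming bond can now be taken in turn. The new carbon-carbon bond ends with C5-C7 measuring 1.52 Å at the product end of the path, and the saddle point has C5-C7 measuring 2.19 Å at the transition state. The forecast of 2.20 Å for C5-C7 proved 0.01 Å too long, which counts as a hit. The nitrogen-carbon bond comes to N3-C4 measuring 1.39 Å at the product end of the path, whereas the saddle point has N3-C4 measuring 2.23 Å at the transition state. The forecast of 2.35 Å for N3-C4 proved 0.12 Å too long, which counts as a hit.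

For the bonding itself, bond orders are Wiberg bond orders in the IAO basis and charges are IAO charges, at B3LYP-D3(BJ)/def2-SVP. The bond order of C5-C7 at the transition state, 0.34, is larger than that of N3-C4, 0.28. The multiple bonds of the two partners show a bond order of 1.40 for C5-N9 at the transition state and a bond order of 2.49 for C7-C4. C5-C7 has covered 33% of the way to its product bond order, and N3-C4 has covered 26% of the way to its product bond order. The two forming bonds have made 30% of their change in bond order on average, with a synchronicity of 0.87 at the transition state. The blind forecast that the transition state would be early holds: the saddle point is early.

The frontier orbitals of the separate partners come next. Partner A has the HOMO of partner A at -6.2 eV at B3LYP-D3(BJ)/def2-SVP and the LUMO of partner A at -1.7 eV at B3LYP-D3(BJ)/def2-SVP. Partner B has the HOMO of partner B at -6.8 eV at B3LYP-D3(BJ)/def2-SVP and the LUMO of partner B at -0.7 eV at B3LYP-D3(BJ)/def2-SVP. The gap from the HOMO of partner A to the LUMO of partner B at B3LYP-D3(BJ)/def2-SVP, 5.6 eV, is larger than the gap from the HOMO of partner B to the LUMO of partner A at B3LYP-D3(BJ)/def2-SVP, 5.1 eV. Charge between the two molecules is the following question. Partner A has given up 0.03 e of charge at the transition state, and partner B has taken up 0.03 e of charge at the transition state.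

The energetic account remains. Unless the sentence names something else, read every energy as electronic energy at ωB97M-V/def2-TZVP on geometries from B3LYP-D3(BJ)/def2-SVP in the gas phase and every barrier as measured from the separated molecules. Bending the two partners into their saddle-point shapes has a cost. The electronic distortion energy of partner A at B3LYP-D3(BJ)/def2-SVP in the gas phase, 12.4 kcal/mol, is larger than that of partner B, 10.0 kcal/mol. Against that cost stands an electronic interaction energy of -18.0 kcal/mol between the two distorted partners at the transition state at B3LYP-D3(BJ)/def2-SVP in the gas phase. The 12.4 kcal/mol of electronic energy to distort partner A, the 10.0 kcal/mol of electronic energy to distort partner B and the electronic interaction energy of -18.0 kcal/mol between them add up to the barrier of 4.4 kcal/mol in electronic energy above the separated molecules at B3LYP-D3(BJ)/def2-SVP in the gas phase. Over the whole step there is a -60.1 kcal/mol reaction energy at ωB97M-V/def2-TZVP//B3LYP-D3(BJ)/def2-SVP in the gas phase, in electronic energy, between the separate, relaxed molecules of the two sides. The climb itself comes out as a barrier of 8.8 kcal/mol at ωB97M-V/def2-TZVP//B3LYP-D3(BJ)/def2-SVP in the gas phase, in electronic energy, above the separated molecules. The blind forecast of 17.0 kcal/mol for the barrier in electronic energy above the separated molecules at ωB97M-V/def2-TZVP//B3LYP-D3(BJ)/def2-SVP in the gas phase proved 8.2 kcal/mol too high.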